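All the forecaster could see were the structures and the bonds that change, along with the level and the medium; it saw no number from the calculation. The step as drawn is `Clc1cccc(/[CH:8]=[S+:5]/[O-:7])c1.CS[C:2]#[C:1]C>>CS[C:2]1=[C:1](C)[O:7][S:5][C@@H:8]1c1cccc(Cl)c1`. The step drawn here, read from left to right, is a 1,3-dipolar cycloaddition of a sulfine (a thiocarbonyl oxide) to an alkyne. Partner A is `[O-:7]/[S+:5]=[CH:8]/c1cccc(Cl)c1`, which bears S5, O7 and C8, and partner B is `C[C:1]#[C:2]SC`, which bears C1 and C2.

Two bonds form, C8-C2 and O7-C1, and a five-membered ring closes through C8, S5, O7, C1 and C2. In the drawn product, C2 carries the methylthio group, C1 carries the methyl group, and C8 carries the chlorinated aryl ring. C2-C1 is drawn triple on the left and double on the right. C8-S5 is drawn double on the left and single on the right. Partner A carries formal charges, plus on S5 and minus on O7, and the drawn product has neither. Nothing in the drawing gives a barrier or a distance, so those have to come from reasoning. Three questions come out of the drawing: how high the barrier is, how long the two new bonds are at the transition state, and how far along the path that point sits.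

The forecaster reasoned that the methylthio group would push electron density toward C1 and leave C2 the better site for bonding to begin. It judged C8 to be the more electrophilic and polarizable end of the dipole. It judged O7 to be a hard and poorly polarizable partner. From these points the forecaster expected the carbon-carbon bond to be the more developed one at the transition state. O7-C1 should be the longer, lagging bond, with the oxygen closing only as the ring pinched shut. The forecaster reasoned that this alkyne should be stiff because the forming ring must bend its linear carbons. It reasoned that the ordered five-atom array should add to the free energy cost from the complex. It concluded that the barrier should come from a balance of that stiffness against the help of the methylthio group. The forecaster pictured a transition state central in overall progress.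

Now to the calculation itself: what follows is free energy (harmonic, 1 M) at ωB97M-V/def2-TZVP on geometries from B3LYP-D3(BJ)/def2-SVP in the gas phase wherever nothing else is named, with each barrier counted from the complex of the two partners. Which pair of frontier orbitals stands closest across the two partners? The gap from the HOMO of partner B to the LUMO of partner A at B3LYP-D3(BJ)/def2-SVP, 2.9 eV, is smaller than the gap from the HOMO of partner A to the LUMO of partner B at B3LYP-D3(BJ)/def2-SVP, 6.6 eV. For the individual levels, the calculation places the HOMO of partner B at -5.8 eV at B3LYP-D3(BJ)/def2-SVP and the LUMO of partner A at -2.8 eV at B3LYP-D3(BJ)/def2-SVP.

Bringing each partner into its transition-state shape costs energy: the electronic distortion energy of partner A at B3LYP-D3(BJ)/def2-SVP in the gas phase, 9.7 kcal/mol, is smaller than that of partner B, 11.4 kcal/mol. Once distorted, the two partners meet with an electronic interaction energy of -14.1 kcal/mol between the two distorted partners at the transition state at B3LYP-D3(BJ)/def2-SVP in the gas phase. On the electronic side of the ledger, the 9.7 kcal/mol of electronic energy to distort partner A, the 11.4 kcal/mol of electronic energy to distort partner B and the electronic interaction energy of -14.1 kcal/mol between them add up to the barrier of 7.0 kcal/mol in electronic energy above the separated molecules at B3LYP-D3(BJ)/def2-SVP in the gas phase. The barrier of interest here is a 27.4 kcal/mol barrier in free energy (harmonic, 1 M) above the complex of the two partners at ωB97M-V/def2-TZVP//B3LYP-D3(BJ)/def2-SVP in the gas phase. The blind forecast of 23.0 kcal/mol for the barrier in free energy (harmonic, 1 M) above the complex of the two partners at ωB97M-V/def2-TZVP//B3LYP-D3(BJ)/def2-SVP in the gas phase lies 4.4 kcal/mol under the calculated value. As for the course of the step, the path has a single stage, and the finished ring comes with a -41.5 kcal/mol reaction energy in free energy (harmonic, 1 M) between the minima at the two ends of the path at ωB97M-V/def2-TZVP//B3LYP-D3(BJ)/def2-SVP in the gas phase.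

Now the two new bonds. The optimised structure has a C8-C2 distance of 2.26 Å at the transition state. The forecast of 2.25 Å for C8-C2 is 0.01 Å shorter than the calculated value and counts as a hit. On the oxygen side, the same structure has an O7-C1 distance of 2.14 Å. The forecast of 2.50 Å for O7-C1 is 0.36 Å longer than the calculated value. The guess that O7-C1 would be the longer forming bond does not hold: it is shorter than C8-C2 at the transition state. The finished ring has a C8-C2 distance of 1.52 Å at the product end of the path and an O7-C1 distance of 1.36 Å.

Next come bond orders: by bond order is meant the Wiberg bond order in the IAO basis, by charge the IAO charge, at B3LYP-D3(BJ)/def2-SVP. The bond order of C8-C2 at the transition state, 0.31, and that of O7-C1, 0.28, are about the same. The three ring bonds already present stand at a bond order of 1.30 for C8-S5 at the transition state, a bond order of 1.15 for O7-S5 and a bond order of 2.34 for C2-C1.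

The forming bonds give the gauge of progress along the path. As for those two, C8-C2 stands at 31% of its change in bond order, and O7-C1 stands at 26% of its change in bond order. The two forming bonds have made 29% of their change in bond order on average, with a synchronicity of 0.91 at the transition state. The blind forecast that the transition state would be central does not hold: this is an early transition state.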